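In `CO[c:13]1[cH:7][cH:8][c:12]([O:5][CH2:1]/[CH:10]=[CH:9]/C)[cH:11][cH:3]1>>CO[C:13]1=[CH:7][C@@H:8]([C@H:9](C)[CH:10]=[CH2:1])[C:12](=[O:5])[CH:11]=[CH:3]1`, the bond C8-C9 has to be made and the bond O5-C1 has to be broken. The reactant is an ether: O5 joins the ring carbon C12 to the methylene carbon C1 of a butenyl chain, whose double bond lies between C10 and C9, and C9 carries a methyl group. The ring carbon C13, para to C12, bears a methoxy group, and C8 is a ring neighbour of C12 with one hydrogen. Reading from C9 through C10, C1, O5 and C12 to C8 gives a six-atom chain. O5-C1 is its central bond, and C8-C9 forms between its two ends. The remaining changes can be read off the drawn bonds. In the butenyl chain, C1-C10 rises to a double bond and C10-C9 drops to a single bond, so the alkene ends at the methylene carbon C1. At the oxygen, C12-O5 rises to a double bond, a ketone, and C8-C12 drops to a single bond. C8 keeps its hydrogen and now carries C9 as well, so it is a saturated ring carbon. Around the ring, C8-C7 drops to a single bond, C7-C13 rises to a double bond and C3-C11 rises to a double bond. The benzene ring of the reactant has become a cyclohexadienone ring that still bears the methoxy group on C13. C8 and C9 each carry four different groups in the product. All of these changes belong to the same step. At the saddle point, the atoms O5, C1, C10, C9, C8 and C12 form a six-membered ring with a chair shape, and C8-C7, C7-C13 and C3-C11 lie outside it. How high is the barrier to this reorganisation of bonds?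

Energies are electronic, at B3LYP-D3(BJ)/def2-SVP; the barrier is counted from the minimum at the reactant end of the path; each number in a solvent rests on single points at the gas-phase geometries and is set against the gas phase; 0.5 kcal/mol or less counts as about the same. The calculation gives a barrier of 31.9 kcal/mol in the gas phase for this step. The conductor-like model lowers the barrier by 1.9 kcal/mol in acetonitrile and lowers it by 0.9 kcal/mol in toluene. SMD lowers the barrier by 0.8 kcal/mol in acetonitrile and lowers it by 0.1 kcal/mol in toluene: the second counts as about the same as in the gas phase. For acetonitrile SMD leaves the barrier 1.1 kcal/mol above the conductor-like model's, the larger of the two gaps between the models. By charge is meant the IAO charge. The labelled atoms are the ring carbons C3, C7, C8, C11, C12 and C13, the ether oxygen O5, and the chain carbons C1, C9 and C10, and the bonds that change at them are C8-C9, O5-C1, C12-O5, C1-C10, C8-C12, C10-C9, C8-C7, C7-C13 and C3-C11. The labelled atoms bear 0.27 e more charge, whatever its sign, at the transition state than at the reactant end of the path. Of every 100 steps computed alike whose labelled atoms bear over 0.10 e more charge, signs aside, at the transition state, acetonitrile in the conductor-like model lowers the barrier in 64, leaves it about the same in 21 and raises it in 15: this step is one of the 64 with the lower barrier; in SMD acetonitrile lowers this step's barrier.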